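Which bonds have to be made and broken in `COc1cccc([C:3]2=[C:2](Cl)[C@@H:9]3CC[C@H:8]2[C:6]3=[O:5])c1>>COc1cccc([C:3]2=[CH:8]CC[CH:9]=[C:2]2Cl)c1.[C-:6]#[O+:5]`?

The step drawn here, read from left to right, is a cheletropic loss of carbon monoxide from a cyclic ketone to a diene.

The bonds to break are C9-C6 and C8-C6, the two links that tie the carbonyl carbon C6 to the ring carbons C9 and C8. The reactant, `COc1cccc([C:3]2=[C:2](Cl)[C@@H:9]3CC[C@H:8]2[C:6]3=[O:5])c1`, is a bridged bicyclic ketone: a six-membered carbon ring with one double bond, spanned by a bridge of a single carbonyl carbon. C8 and C9 are its two bridgeheads, each carrying one hydrogen, and both are stereocentres as drawn. C2 and C3 are the doubly bonded pair of the ring, with chlorine on C2 and a meta-methoxyphenyl group on C3.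

The product side holds two separate molecules. The first, `COc1cccc([C:3]2=[CH:8]CC[CH:9]=[C:2]2Cl)c1`, is a cyclohexadiene, a six-membered carbon ring with two conjugated double bonds and no bridge. Here C9-C2 rises to a double bond and C3-C8 rises to a double bond, while C2-C3 drops to a single bond. These new double bonds stand on carbon-carbon links already present in the reactant, and the drawing joins no new pair of atoms. C8 and C9 are stereocentres no longer, each now being a doubly bonded ring carbon. The second molecule, `[C-:6]#[O+:5]`, is carbon monoxide, which holds C6 and O5. The double bond C6-O5 of the ketone is a triple bond here, with C6 bonded to O5 alone, drawn with a formal negative charge on C6 and a formal positive charge on O5.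

The level is B3LYP-D3(BJ)/def2-SVP in the gas phase, for geometries and harmonic frequencies too; both reaction energies are differences between the separate, relaxed molecules of the two sides, product side less reactant side; the class is one in which one molecule becomes two; free energies are for ideal gases at 298.15 K, each species at 1 atm. The electronic reaction energy of this step, 14.2 kcal/mol, becomes -1.0 kcal/mol in free energy: the correction amounts to -15.2 kcal/mol. -12.2 kcal/mol is the entropy term by itself: splitting one molecule into two trades vibration for translation and rotation; zero-point energy and thermal enthalpy make up the other -3.0 kcal/mol of the correction. Over 8,144 computed steps of every class in which one molecule becomes two (up to 24 non-hydrogen atoms), the corrections centre on a median of -15.1 kcal/mol, with four in five between -17.1 kcal/mol and -13.3 kcal/mol; for a step whose class is not counted, that gives: electronic reaction energy less 15.1 kcal/mol, margin 2.0 kcal/mol. The margin is too narrow for some kinds of splitting, though, which take off about 18 kcal/mol. Within the class, over 454 counted steps, the correction has its median at -14.8 kcal/mol; -15.3 kcal/mol to -14.1 kcal/mol holds four of five; this step's own correction lies inside that range. With the class known, take 14.8 kcal/mol off a further step's electronic reaction energy to get the one in free energy, with a margin of 0.7 kcal/mol (how far that range reaches from its median); neither margin says how accurate a reaction energy is at this level: each measures the spread of the correction. On this step, by the count of molecules alone, 14.2 kcal/mol less 15.1 kcal/mol gives -0.9 kcal/mol, 0.1 kcal/mol from the computed -1.0 kcal/mol: inside the count's margin of 2.0 kcal/mol. Worked with the class's median, 14.2 kcal/mol less 14.8 kcal/mol comes to -0.6 kcal/mol, 0.4 kcal/mol from the computed -1.0 kcal/mol, inside the class's margin of 0.7 kcal/mol; here the coarser rule comes nearer. This step's electronic reaction energy is better taken from ωB97M-V/def2-TZVP, which on the same geometries gives +9.7 kcal/mol.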